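`N#CC[CH:10]=[CH2:1].C1CCC([C:7](=[O:4])[O:9][OH:5])C1>>N#CC[C@@H:10]1[CH2:1][O:5]1.C1CCC([C:7]([OH:4])=[O:9])C1`

`FC(F)(F)[CH:10]=[CH2:1].C1CCC([C:7](=[O:4])[O:9][OH:5])C1>>FC(F)(F)[C@H:10]1[CH2:1][O:5]1.C1CCC([C:7]([OH:4])=[O:9])C1`

Each of the two reactions drawn here, read from left to right, is an epoxidation of an alkene by a peracid (the Prilezhaev reaction).

One group separates the two structures: the cyanomethyl member carries a cyanomethyl group on C10, and the trifluoromethyl member carries a trifluoromethyl group on the same atom. C10 is itself a reacting atom, one that gains a bond. In the cyanomethyl member, a methylene carbon links C10 to the cyano group; in the trifluoromethyl member, a carbon bearing three fluorine atoms is bonded directly to C10. Each alkene is terminal, with C1 as its methylene end and C10 as its substituted end.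

The oxidant in both reactions is one peracid. Its cyclopentane ring bears C7, which is double-bonded to O4 and single-bonded to O9. O9 is joined to O5, and O5 carries H5.

In both reactions, C1-O5 and C10-O5 form, which places O5 on both alkene carbons, and C1-C10 drops to a single bond. O5-O9 breaks and O5-H5 breaks. H5-O4 forms, C7-O4 drops to a single bond, and O9-C7 rises to a double bond.

Each reaction yields an epoxide, whose three-membered ring holds two carbons and one oxygen. The ring of the cyanomethyl member's epoxide bears the cyanomethyl group, and that of the trifluoromethyl member's epoxide bears the trifluoromethyl group. The second product of both reactions is cyclopentanecarboxylic acid, in which the former H5 sits on O4 and O9 is the carbonyl oxygen.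

The two barriers have one kind of zero: the separated molecules; the kind of energy and the medium stay the same throughout: electronic energy, in the gas phase; which barrier is the lower is said only for gaps over 1.0 kcal/mol; one set of geometries, from B3LYP-D3(BJ)/def2-SVP, serves both levels.

The cyanomethyl member's barrier stands at 15.8 kcal/mol and the trifluoromethyl member's at 18.6 kcal/mol at B3LYP-D3(BJ)/def2-SVP: the cyanomethyl member has the lower one, by 2.8 kcal/mol.

At B3LYP-D3(BJ)/def2-TZVP, the cyanomethyl member has a barrier of 17.9 kcal/mol and the trifluoromethyl member one of 21.2 kcal/mol, a gap of 3.3 kcal/mol with the cyanomethyl member as the lower.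

From B3LYP-D3(BJ)/def2-SVP to B3LYP-D3(BJ)/def2-TZVP the cyanomethyl member's barrier moves by +2.1 kcal/mol and the trifluoromethyl member's by +2.6 kcal/mol: the gap (the trifluoromethyl member's barrier less the cyanomethyl member's) goes from +2.8 kcal/mol to +3.3 kcal/mol and so moves by 0.5 kcal/mol.

For the 551 pairs counted in this class, which 404 reactions make up, the median size of a barrier's move is 1.8 kcal/mol, that of a gap's move 0.5 kcal/mol; 1.0 kcal/mol or less holds for eight of ten gaps; 390 of the pairs have a gap that is called at B3LYP-D3(BJ)/def2-SVP: at B3LYP-D3(BJ)/def2-TZVP the order is kept in 355 of these, turned round in none and too close to call in 35; this pair is among those counted.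

With a further pair of the class in view, what the gap is at B3LYP-D3(BJ)/def2-SVP serves as the estimate at B3LYP-D3(BJ)/def2-TZVP, and 1.0 kcal/mol is what eight of ten keep within; against a gap's 0.5 kcal/mol, a barrier's own median move is 1.8 kcal/mol: twice as much or more; what is counted is how the change of level carries through a pair, not the error of either level.

Here the gap moves by 0.5 kcal/mol and so lies within the 1.0 kcal/mol that eight of ten keep; the order of the two holds, with the cyanomethyl member the lower at B3LYP-D3(BJ)/def2-SVP as at B3LYP-D3(BJ)/def2-TZVP.

How often such an estimate holds was counted on some computed cases of the class; for further cases it may hold less often.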